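Student: What happens in this step, `C(C)(N(c1c[cH:4][c:10]([cH:8][c:9]1[O:5][CH2:2][CH:11]=[CH2:6])/C=C(\C)C(N[C@@H]1[C@@H]([C@@H](O)[C@H]2OCO[C@H]2[C@@H]1O)O)=O)CC=C)=O>>C(N(CC=C)C1[C:9](=[O:5])[C@H:8]([CH2:6][CH:11]=[CH2:2])[C:10](/C=C(\C)C(N[C@@H]2[C@H](O)[C@@H](O)[C@@H]3[C@@H](OCO3)[C@@H]2O)=O)=[CH:4]C=1)(=O)C`?

Tutor: When C6 bonds to C8 and C2 leaves O5, what becomes of the ring, and how high is the barrier to that change? Begin with the drawing. The change drawn is a Claisen shift of an allyl aryl ether.

Read the reactant atom by atom. O5 sits on the ring carbon C9 and carries the allyl chain: C2 is bonded to O5, C11 to C2, and C6 is joined to C11 by a double bond. C8 is a ring carbon with one hydrogen, and its ring neighbours are C9 and C10. C10 carries the side chain, which holds a carbon-carbon double bond, a methyl group and an amide. The other ring neighbour of C9 carries a nitrogen with an acetyl group and a second allyl group.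

Which bonds have to form, and which have to break? Lay the two drawings side by side. C6-C8 forms and C2-O5 breaks. The drawn bonds around them change too. C11-C2 turns into a double bond, and C6-C11 becomes single. O5-C9 rises to a double bond. C9-C8 and C8-C10 drop to single bonds, and C10-C4 turns into a double bond. In the product C8 has four single bonds, one of them to its hydrogen, and the ring is no longer a benzene ring: it is a cyclohexadienone. That answers the question about the ring as drawn.

How long are the two reacting bonds at the transition state? The optimised structure has C6-C8 of length 2.13 Å and C2-O5 at 2.04 Å at the transition state. Set beside that picture, the computation returns C2-O5 at 1.44 Å at the start of the path and C6-C8 at 1.56 Å at the path's end.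

How far has each bond changed at the transition state? Here a word on the measure: bond orders are of Wiberg's kind, taken from GFN2-xTB. For the bond being made and the bond being broken, the computation shows C6-C8 with a bond order of 0.37 in the transition structure and C2-O5 with a bond order of 0.34. Within the allyl chain the structure shows C11-C2 with a bond order of 1.47 and C6-C11 with a bond order of 1.45. The ring bonds on either side of C8 stand at C9-C8 with a bond order of 1.21 and C8-C10 with a bond order of 1.21. At the oxygen and on the far side of C10 we find O5-C9 with a bond order of 1.42 and C10-C4 with a bond order of 1.52.

Now the energy. For this part, the zero is the minimum at the start of the path, with gas-phase electronic energy, save where noted. The source of the energies and coordinates is the neural network potential OrbMol v2.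

How high is the climb? This step carries a barrier of 36.5 kcal/mol. The path was followed from a single initial conformer.

And what separates reactant and product? The step comes out with a reaction energy of 7.0 kcal/mol, between the two end minima. The potential was fitted to ωB97M-V with def2-TZVPD. To agree with DFT on steps of this kind, the energy of the saddle point was lowered by three tenths of a kcal/mol.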